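`N[N:2](N)[CH2:8][CH2:3][CH:7]=O`

The bonds to be made and broken, among the labelled atoms N2, C3, C7 and C8, are read off the drawn reaction `N[N:2](N)[CH2:8][CH2:3][CH:7]=O>>[CH2:3]=[CH2:8].N[N:2](N)[CH:7]=O`. A carbon-nitrogen bond forms, a carbon-carbon bond breaks, a carbon-nitrogen bond breaks and a carbon-carbon single bond becomes a double bond: this pattern the step shares with the other members of its class, steps that start from one molecule, all from two public data sets, all recomputed at one level. The sorting looks at the changing bonds and at which of them share an atom, at nothing beyond in the molecule; the members hold up to 10 non-hydrogen atoms. The reactant `N[N:2](N)[CH2:8][CH2:3][CH:7]=O` is a single open chain, and none of its atoms carries a formal charge as drawn. N2 is a nitrogen that bears two amino groups and carries no hydrogen of its own; its third bond runs to the methylene carbon C8. C8 is joined to a second methylene carbon, C3, and C3 is joined to C7, the aldehyde carbon, which carries one hydrogen and a double bond to oxygen. Three bonds separate N2 from C7 along this chain, through C8 and C3. The new bond N2-C7 joins these two atoms. C3-C7 breaks, C8-N2 breaks, and C8-C3 rises to a double bond. At the saddle point the reacting atoms N2, C8, C3 and C7 form a ring of four atoms. Two molecules result: ethene, `[CH2:3]=[CH2:8]`, with its new double bond between two methylene carbons, and the formamide `N[N:2](N)[CH:7]=O`, in which C7 now bears N2 in place of C3. Measured from the minimum at the reactant end of the path, the two barriers share one level, B3LYP-D3(BJ)/def2-SVP in the gas phase, which also gave geometries and harmonic frequencies; in this class one molecule passes through the saddle point. Vibrations keep half a quantum each even at absolute zero: the zero-point energy; its change on the way to the saddle point goes into the barrier. This step's barrier goes from 56.4 kcal/mol in electronic energy to 54.0 kcal/mol with zero-point energy: by -2.4 kcal/mol. 387 steps of the class are counted: their median correction is -2.6 kcal/mol, and four of five run from -3.4 kcal/mol to -1.6 kcal/mol; this step's correction lies inside that range. With 2.6 kcal/mol taken off, the electronic barrier met the barrier with zero-point energy within 1.0 kcal/mol in at least four of five counted steps; the same serves for a further step of the class. The rule's answer for this step is 53.8 kcal/mol, the calculated barrier 54.0 kcal/mol; they part by 0.2 kcal/mol: inside the margin.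

How often such an estimate holds was counted on some computed cases of the class; for further cases it may hold less often.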